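How high is the barrier of this step, and is it one number or several?

Look first at what is drawn: `[CH2:9]=[N+:1]=[N-:3].C[C:2]#[C:8]c1ccccc1Cl>>C[C:2]1=[C:8](c2ccccc2Cl)[CH2:9][N:1]=[N:3]1`. C2 carries a methyl group and C8 carries a benzene ring with a chlorine ortho to the alkyne. C2 and C8 are joined by a triple bond. In the other molecule, C9 is a methylene carbon bonded to N1, and N1 is bonded to the terminal N3. N1 bears the formal positive charge and N3 the negative one. On the product side, C9-C8 forms and N3-C2 forms, so a ring of five atoms closes. C9-N1 drops to a single bond and C8-C2 drops to a double bond.

As drawn, from left to right, this step is a 1,3-dipolar cycloaddition of a diazo compound to an alkyne.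

Before any calculation, a forecaster with only these structures would reason as follows. The forecaster reasoned that a reactive diazo compound of high energy should ease the climb. The forecaster thought that an alkyne should be somewhat less reactive than an alkene here. The forecaster expected the new bond at the aryl-bearing carbon C8 to push the barrier up. For the whole step, the forecaster reasoned that new single bonds gained at the expense of pi bonds should make the reaction exothermic. The forecaster expected the unsaturated ring and the substituted C8 to temper that gain.

Now for numbers, with one convention first: unless something else is named, barriers are counted from the separated molecules and given in electronic energy, in the gas phase, at ωB97M-V/def2-TZVP//B3LYP-D3(BJ)/def2-SVP. The calculation arrives at a barrier of 17.6 kcal/mol in electronic energy above the separated molecules at ωB97M-V/def2-TZVP//B3LYP-D3(BJ)/def2-SVP in the gas phase. The blind forecast of 17.0 kcal/mol for the barrier in electronic energy above the separated molecules at ωB97M-V/def2-TZVP//B3LYP-D3(BJ)/def2-SVP in the gas phase proved 0.6 kcal/mol too low, which counts as a hit.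

But is that the one number? Change the method and see. Keeping the structures of the saddle point and of the minima on both sides as B3LYP-D3(BJ)/def2-SVP gave them, the barrier in electronic energy above the separated molecules in the gas phase is 14.2 kcal/mol at B3LYP-D3(BJ)/def2-SVP, 16.7 kcal/mol at B3LYP-D3(BJ)/def2-TZVP, 18.1 kcal/mol at ωB97X-D/6-311+G(d,p), 17.3 kcal/mol at ωB97X-D/def2-SVP and 17.6 kcal/mol at ωB97M-V/def2-TZVP.

Now the same values as shifts. Going from B3LYP-D3(BJ)/def2-SVP to B3LYP-D3(BJ)/def2-TZVP//B3LYP-D3(BJ)/def2-SVP, in electronic energy in the gas phase, raises the barrier, counted from the separated molecules, by 2.5 kcal/mol. Likewise, going from B3LYP-D3(BJ)/def2-SVP to ωB97X-D/def2-SVP//B3LYP-D3(BJ)/def2-SVP, in electronic energy in the gas phase, raises the barrier, counted from the separated molecules, by 3.1 kcal/mol. In the same way, going from B3LYP-D3(BJ)/def2-SVP to ωB97X-D/6-311+G(d,p)//B3LYP-D3(BJ)/def2-SVP, in electronic energy in the gas phase, raises the barrier, counted from the separated molecules, by 3.9 kcal/mol.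

Next, put the molecules into a continuum solvent. Going from the gas phase to a conductor-like polarizable continuum model of acetonitrile at B3LYP-D3(BJ)/def2-SVP, in electronic energy, raises the barrier, counted from the separated molecules, by 2.0 kcal/mol, and going from the gas phase to the SMD (solvation model based on density) continuum model of acetonitrile at B3LYP-D3(BJ)/def2-SVP, in electronic energy, raises the barrier, counted from the separated molecules, by 1.5 kcal/mol. Going from the gas phase to a conductor-like polarizable continuum model of toluene at B3LYP-D3(BJ)/def2-SVP, in electronic energy, raises the barrier, counted from the separated molecules, by 1.1 kcal/mol, and going from the gas phase to the SMD (solvation model based on density) continuum model of toluene at B3LYP-D3(BJ)/def2-SVP, in electronic energy, moves the barrier, counted from the separated molecules, by 0.9 kcal/mol: the two values count as about the same.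

Where does the step lead? It ends at the ring `CC1=C(c2ccccc2Cl)CN=N1`. The step has a reaction energy that comes to -51.6 kcal/mol in electronic energy between the minima at the two ends of the path at ωB97M-V/def2-TZVP//B3LYP-D3(BJ)/def2-SVP in the gas phase. The same path also has a reaction energy that comes to -46.6 kcal/mol in electronic energy between the minima at the two ends of the path at B3LYP-D3(BJ)/def2-SVP in the gas phase. The separated molecules yield a reaction energy that comes to -55.5 kcal/mol in electronic energy between the separate, relaxed molecules of the two sides at ωB97M-V/def2-TZVP//B3LYP-D3(BJ)/def2-SVP in the gas phase. The blind forecast of -45.0 kcal/mol for the reaction energy in electronic energy between the separate, relaxed molecules of the two sides at ωB97M-V/def2-TZVP//B3LYP-D3(BJ)/def2-SVP in the gas phase proved 10.5 kcal/mol too high.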